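Which way round does this ylide add to the pyridyl alkyne, and how high is the barrier each way?

Let us take it slowly, and start with what the drawings show. One partner is `[CH:4]#[N+:3][CH2-:5]`. C4 carries one hydrogen and is triply bonded to N3, which bears the formal positive charge, and N3 also carries C5, a methylene end with the formal negative charge. The other partner is `c1ccc([C:6]#[CH:7])nc1`. C6 carries the pyridine ring, attached at the ring carbon next to the ring nitrogen, and C7, at the other end of the triple bond, carries a single hydrogen.

Each end of the ylide, C4 and C5, has to bond to one alkyne carbon, and there are two ways to pair them. Either way a five-membered ring closes. In path 1, C4-C7 and C5-C6 form: `[CH:4]#[N+:3][CH2-:5].c1ccc([C:6]#[CH:7])nc1>>c1ccc([C:6]2=[CH:7][CH:4]=[N:3][CH2:5]2)nc1`. In path 2, C4-C6 and C5-C7 form: `[CH:4]#[N+:3][CH2-:5].c1ccc([C:6]#[CH:7])nc1>>c1ccc([C:6]2=[CH:7][CH2:5][N:3]=[CH:4]2)nc1`. Look at where the pyridine ring ends up: on the ring carbon joined to C5 in path 1, and on the ring carbon joined to C4 in path 2.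

What would one expect from the structures alone? The forecaster reasoned that the ylide would react through its highest occupied orbital, with the largest coefficient on C5, a placement that is probably mistaken, since the usual picture of this ylide puts it on the nitrile carbon, C4. It reasoned that the lowest unoccupied orbital of the alkyne would have its larger lobe on C7. From those premises, the forecaster judged that C5 with C7 and C4 with C6 would be the best orbital match. It thought that C5 would have the harder approach to the substituted C6, and that the slim nitrile end C4 would tolerate the pyridyl neighbour easily. The forecaster expected that path 2 would have the lower barrier and that the gap would be moderate.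

Unless something else is named, an energy here is an electronic energy at ωB97M-V/def2-TZVP on geometries from B3LYP-D3(BJ)/def2-SVP in the gas phase and a barrier is counted from the separated molecules. Concerning the order of the paths in the calculation, the blind forecast that path 2 would have the lower barrier does not hold: the barrier in electronic energy above the separated molecules at ωB97M-V/def2-TZVP//B3LYP-D3(BJ)/def2-SVP in the gas phase on path 2, 7.5 kcal/mol, is higher than that on path 1, 6.3 kcal/mol. The blind forecast of 2.5 kcal/mol for the gap by which path 2 would lie below the other, both barriers taken in electronic energy above the separated molecules at ωB97M-V/def2-TZVP//B3LYP-D3(BJ)/def2-SVP in the gas phase, came out 3.7 kcal/mol too large.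

Put as a single gap, the barrier in electronic energy above the separated molecules at ωB97M-V/def2-TZVP//B3LYP-D3(BJ)/def2-SVP in the gas phase of path 1 lies 1.2 kcal/mol below that of path 2. Of the two, path 1 is favoured over path 2, of the paths computed. Another pair of barriers belongs beside these: the barrier in electronic energy above the separated molecules at B3LYP-D3(BJ)/def2-SVP in the gas phase on path 1, 3.2 kcal/mol, is lower than that on path 2, 5.0 kcal/mol. And what of the two products? The reaction energy in electronic energy between the separate, relaxed molecules of the two sides at ωB97M-V/def2-TZVP//B3LYP-D3(BJ)/def2-SVP in the gas phase on path 2, -98.2 kcal/mol, and that on path 1, -99.1 kcal/mol, are about the same.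

Now let us follow each path to its saddle point, and for that we need two more terms. By bond order is meant the Wiberg bond order in the IAO basis, by charge the IAO charge, at B3LYP-D3(BJ)/def2-SVP. The transition state is early in both paths. On path 1, C4-C7 stands at 22% of its change in bond order at the transition state of path 1, and C5-C6 stands at 16% of its change in bond order. Turning to path 2, C4-C6 stands at 18% of its change in bond order at the transition state of path 2, and C5-C7 stands at 17% of its change in bond order. At the transition state of path 2, C4-C6 and C5-C7 are about equally far along.

Next, look at the charges on the alkyne carbons. Path 1 shows C6 with a charge of -0.08 e at the transition state of path 1 and C7 with a charge of -0.20 e. Path 2 shows C6 with a charge of -0.05 e at the transition state of path 2 and C7 with a charge of -0.25 e. At the ylide ends, the charge on C4 at the transition state of path 1, -0.12 e, is more negative than that at the transition state of path 2, -0.08 e. The charge on C5 at the transition state of path 1, -0.21 e, is more positive than that at the transition state of path 2, -0.26 e.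

Does the barrier go along with the charge on C5 at the transition state?

In this pair the lower barrier in electronic energy above the separated molecules at ωB97M-V/def2-TZVP//B3LYP-D3(BJ)/def2-SVP in the gas phase goes with the less negative charge on C5 at the transition state.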